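Question: for the ring opening `[H]/N=[c:7]1\[cH:8][cH:4][c:3]1=O>>N=[C:7]=[CH:8][CH:4]=[C:3]=O`, what did a forecaster who saw no calculated number say about the barrier, the breaking bond and the place of the transition state, and what does the calculation give?

The forecaster could see the two structures, the list of bonds that change, and the level and medium that were asked for. It could see no energy, no length and no bond order.

The structures themselves say this much. The reactant `[H]/N=[c:7]1\[cH:8][cH:4][c:3]1=O` is a ring of four carbon atoms. C3 carries an oxygen outside the ring, and C7 carries an imino nitrogen outside the ring. C4 and C8 each carry one hydrogen. The product `N=[C:7]=[CH:8][CH:4]=[C:3]=O` is an open chain. C3-C7 breaks, and no new bond forms. No hydrogen changes its place.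

Now the reasoning of the forecast. The forecaster reasoned that the electrons of the ring would reorganise while the ring bond stretches. The forecaster pictured the two outer double bonds as kept in the chain ends. The forecaster held that the delocalisation of the conjugated ring and one sigma bond would have to be paid for before the chain ends give their stabilisation back. The forecaster thought that the change from oxygen to an imino nitrogen should alter this balance hardly at all. From this it guessed a barrier. For the geometry, the forecaster argued that the breaking bond should be stretched beyond a normal single bond but should still keep overlap while the ring twists. The forecaster judged that this length would lie roughly midway between the reactant bond and the point of no contact, so it expected a central transition state.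

Now the calculation, beginning with geometry. The reacting atoms form a ring of four atoms at the transition state. The calculation gives C3-C7 measuring 1.56 Å at the reactant end of the path and then C3-C7 measuring 2.09 Å at the transition state. The saddle point carries a single imaginary frequency of 805i cm-1, and the path runs in one stage.

For the electronic side a convention is needed: the bond orders are of Wiberg's kind, in the IAO basis and the charges are IAO charges, at B3LYP-D3(BJ)/def2-SVP. The calculation gives C3-C7 with a bond order of 0.36 at the transition state, and C3-C7 has covered 63% of the way to its product bond order. The other three ring bonds appear as C3-C4 with a bond order of 1.35, C4-C8 with a bond order of 1.34 and C7-C8 with a bond order of 1.39. The charges on the two separating carbons come out as 0.35 e on C3 at the reactant end of the path and 0.12 e on C7. At the saddle point the calculation gives 0.36 e on C3 at the transition state and 0.11 e on C7.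

The energies come next, and here too a convention applies: energies are given in electronic energy at ωB97M-V/def2-TZVP//B3LYP-D3(BJ)/def2-SVP in the gas phase, unless something else is named, and a barrier is counted from the minimum at the reactant end of the path. The calculation gives a 36.1 kcal/mol barrier in electronic energy above the minimum at the reactant end of the path at ωB97M-V/def2-TZVP//B3LYP-D3(BJ)/def2-SVP in the gas phase. Between the two ends it gives a reaction energy of 4.6 kcal/mol in electronic energy between the minima at the two ends of the path at ωB97M-V/def2-TZVP//B3LYP-D3(BJ)/def2-SVP in the gas phase.

The verdicts go item by item. On the length of the breaking bond: the blind forecast of 2.10 Å for C3-C7 at the transition state came out 0.01 Å too long, which counts as a hit. On the height of the climb: the blind forecast of 31.0 kcal/mol for the barrier in electronic energy above the minimum at the reactant end of the path at ωB97M-V/def2-TZVP//B3LYP-D3(BJ)/def2-SVP in the gas phase came out 5.1 kcal/mol too low. On the place along the path: the blind forecast that the transition state would be central does not hold: the transition state is late.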